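`CC(=O)O[C@:6]1(C)[CH2:3][CH:1]=[N:7]1>>CC(=O)O/[C:6](C)=[N:7]/[CH:1]=[CH2:3]`

`C[Si](C)(C)O[C@:6]1(C)[CH2:3][CH:1]=[N:7]1>>C[Si](C)(C)O/[C:6](C)=[N:7]/[CH:1]=[CH2:3]`

As drawn, from left to right, either reaction is a four-electron ring opening of a 1-azetine.

What stays the same in the acetoxy member and the trimethylsiloxy member: a ring of four atoms, one nitrogen and three carbons, with one carbon-nitrogen double bond in it. Going round the ring, C1 carries one hydrogen and is double-bonded to N7, C3 is a methylene between C1 and C6, and C6 is joined back to N7 by a single bond. Besides C3 and N7, C6 carries a methyl group and an oxygen. The bond changes are the same in both reactions. C3-C6 breaks and the ring opens, and no bond forms between atoms that were apart. C3-C1 rises to a double bond. N7-C6 rises to a double bond. C1-N7 drops to a single bond. The one change from member to member is the group on C6, attached through its oxygen, and C6 is an atom of the breaking bond C3-C6. In the acetoxy member that oxygen carries an acetyl group; in the trimethylsiloxy member it carries a silicon with three methyl groups. Each product is an open chain running C3, C1, N7, C6, with the methyl group and the oxygen substituent still on C6 at its end.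

A gap is called only where it is larger than 1.0 kcal/mol; both kinds of energy are computed on one set of geometries, optimised at B3LYP-D3(BJ)/def2-SVP, with the harmonic frequencies from there; either member's barrier starts from the reactant at its lowest located minimum; the level B3LYP-D3(BJ)/def2-SVP and the gas phase apply to every barrier here; 298.15 K and 1 atm, ideal gas, are the conditions of the free energies.

The acetoxy member's barrier stands at 28.8 kcal/mol and the trimethylsiloxy member's at 23.2 kcal/mol in electronic energy; between the two lies a gap of 5.6 kcal/mol, the trimethylsiloxy member being the lower.

For the acetoxy member the barrier in free energy is 27.4 kcal/mol, for the trimethylsiloxy member it is 22.1 kcal/mol: the two lie 5.3 kcal/mol apart, and the trimethylsiloxy member has the lower barrier.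

With the change of the kind of energy the acetoxy member's barrier moves by -1.4 kcal/mol and the trimethylsiloxy member's by -1.1 kcal/mol: the gap (the trimethylsiloxy member's barrier less the acetoxy member's) goes from -5.6 kcal/mol to -5.3 kcal/mol and so moves by 0.3 kcal/mol.

For the 399 pairs counted in this class, which 336 reactions make up, a gap moves by 0.3 kcal/mol in the median where a barrier moves by 1.6 kcal/mol (sizes alone), and by 0.7 kcal/mol or less in eight pairs of ten; 266 of the pairs have a gap that is called in electronic energy: in free energy the order is kept in 251 of these, turned round in none and too close to call in 15; the count takes in this pair too.

If a further pair of this class is in question, what the gap is in electronic energy serves as the estimate in free energy, and eight of ten stay within 0.7 kcal/mol of that; the barriers themselves move at least twice as far: 1.6 kcal/mol in the median against 0.3 kcal/mol; the 0.7 kcal/mol comes from the spread of the gaps' moves and says nothing of the error of the harmonic treatment.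

For this pair the gap's move is 0.3 kcal/mol: within the 0.7 kcal/mol that covers eight cases of ten; and the order stands: the lower barrier is the trimethylsiloxy member's in electronic energy and in free energy.

How often such an estimate holds was counted on some computed cases of the class; for further cases it may hold less often.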